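As drawn in `COC(=O)[C:4]1=[CH:5][C@H:1]2[C@H](C)[C@@H](OC)[C@@H:3]1[O:6][C:2]2=O`, the ester group sits on C4, a ring carbon with a double bond to C5, and C5 carries one hydrogen. The neighbour of C5 is C1, which carries one hydrogen and the carbonyl carbon C2, and next to C1 stands a ring carbon with a methyl group. The other neighbour of C4 is C3, which carries one hydrogen and the oxygen O6, and next to C3 stands a ring carbon with a methoxy group. Those two substituted carbons are bonded to each other. The carbon ring has six atoms. A lactone link runs across it: C2 bears a carbonyl oxygen and is bonded to O6. In this step the link leaves the ring: C1-C2 breaks and C3-O6 breaks, and C2 and O6 go off as carbon dioxide, `O=[C:2]=[O:6]`, where O6-C2 rises to a double bond. The ring that remains is `COC(=O)[C:4]1=[CH:3][C@H](OC)[C@@H](C)[CH:1]=[CH:5]1`: C1-C5 rises to a double bond, C4-C3 rises to a double bond, and C5-C4 drops to a single bond. C1 and C3 now each bear one hydrogen and have no bond to the old link. We have computed 30 reactions of this reaction's class ourselves and counted them into a card (a summary in numbers, counted over reactions of one class); as drawn, each of them is a retro-Diels-Alder loss of carbon dioxide from the bicyclic adduct of a 2-pyrone and an alkene; without exception they start from the adduct of 2-pyrone, methyl 2-pyrone-3-carboxylate or methyl 2-pyrone-5-carboxylate, and an alkene that bears two or three groups on its double bond. Energies are electronic energies at ωB97M-V/def2-TZVP//B3LYP-D3(BJ)/def2-SVP in the gas phase; a barrier counts from the minimum at the reactant end of the path. The barriers on the card centre on a median of 38.5 kcal/mol and, for eight of ten, stay between 37.2 kcal/mol and 40.1 kcal/mol. With each member left out in turn, the median of the others misses its barrier by 1.2 kcal/mol on the mean and comes within two kcal/mol for 93% of them. This reaction's own estimate, made without it, is 38.4 kcal/mol. This reaction's calculated barrier is 40.2 kcal/mol. That lies at the upper edge of the span of the card's middle eight tenths, within 0.1 kcal/mol of that end. At 1.8 kcal/mol too low, the estimate's miss is larger than the card's mean error of 1.2 kcal/mol. At the saddle point, for C1-C2 the card's middle eight tenths run from 1.77 Å to 1.85 Å, the card's estimate is 1.81 Å, the calculated length 1.82 Å; for C3-O6 the card's middle eight tenths run from 2.11 Å to 2.23 Å, the card's estimate is 2.17 Å, the calculated length 2.16 Å.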